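Start with the groups you can read off the reacting atoms in `Br[C:4]#[N+:1][O-:2].Clc1ccc([CH:8]=[CH2:3])cc1>>Clc1ccc([C@@H:8]2[C:4](Br)=[N:1][O:2][CH2:3]2)cc1`. The step drawn here, read from left to right, is a 1,3-dipolar cycloaddition of a nitrile oxide to an alkene. What are the two molecules on the left? The nitrile oxide is `[O-:2][N+:1]#[C:4]Br`: C4 carries a bromine atom and is triply bonded to N1, and N1 carries O2, with a formal plus charge on N1 and a formal minus charge on O2. The alkene is `[CH2:3]=[CH:8]c1ccc(Cl)cc1`: C8 carries one hydrogen and a benzene ring with a chlorine atom para to it, and C3 is the methylene end of the C8-C3 double bond. And the right side? The product `Clc1ccc([C@H:8]2[CH2:3][O:2][N:1]=[C:4]2Br)cc1` holds a five-membered ring of C4, N1, O2, C3 and C8. Which bonds are new? C4-C8 forms, joining the bromine-bearing carbon to the carbon with the benzene ring, and O2-C3 forms, joining the oxygen to the methylene end. What is gone? One bond each from two multiple bonds: C8-C3 drops to a single bond, and C4-N1, triple on the left, stands double on the right. The formal charges on N1 and O2 are gone as well, and C8 is a stereocentre with its configuration drawn. By reaction energy is meant the difference between the separate, relaxed molecules of the two sides; one set of geometries, optimised at B3LYP-D3(BJ)/def2-SVP, serves both levels; all energies are electronic energies in the gas phase. The reaction energy of this step is -51.4 kcal/mol at M06-2X/def2-TZVP, -55.6 kcal/mol at ωB97M-V/def2-TZVP; that is a shift of -4.2 kcal/mol. Within the class, over 1,539 counted steps, shifts run from -5.1 kcal/mol to -3.3 kcal/mol in eight cases of ten, with a median of -4.3 kcal/mol; among those counted, this step lies inside that span. For a further step of this class, the estimate of the reaction energy at ωB97M-V/def2-TZVP is the value at M06-2X/def2-TZVP less 4.3 kcal/mol; the margin is 1.0 kcal/mol, that span's farthest reach from its median; what the margin covers is the shift's spread among the counted steps, not the error of either level. Worked on this step, -51.4 kcal/mol less 4.3 kcal/mol makes -55.7 kcal/mol; the calculation at ωB97M-V/def2-TZVP has -55.6 kcal/mol, a gap of 0.1 kcal/mol, inside the margin.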